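`c1cccc(C2N[C@@H](CN=2)[C@](OCC(F)(F)F)([O-:10])[NH2+:9]CCC)c1O.[nH:8]1[c:1](=[O:5])cccc1`

What barrier, and what lengths for N9-H9 and N8-H8 in the transition state, belong to the step `c1cccc(C2N[C@@H](CN=2)[C@](OCC(F)(F)F)([O-:10])[NH2+:9]CCC)c1O.[nH:8]1[c:1](=[O:5])cccc1>>C(C(F)(F)F)O[C@@]([OH:10])([NH:9]CCC)[C@@H]1CN=C(c2ccccc2O)N1.c1[c:1]([OH:5])[n:8]ccc1`?

The forecaster could see the structures and the bonds that change, and could see no number of the calculation. As drawn, the step is a proton relay through 2-pyridone which converts a zwitterionic tetrahedral adduct into the neutral form. In the substrate N9 bears H9 and a positive formal charge, O10 bears a negative formal charge, and both atoms are joined to one carbon. That carbon also bears the trifluoroethoxy group. In the pyridone H8 sits on the ring nitrogen N8, and O5 is joined to C1. Two bonds form, O10-H8 and H9-O5, and two break, N9-H9 and N8-H8.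

The forecaster reasoned that charges on adjacent positions would make the substrate a poor species. It reasoned that the trifluoroethoxy group would tame the oxyanion only a little, and that O10 would remain a very strong base. The forecaster judged that neutralising this charge separation should release a lot of energy, so the barrier should be very small. The forecaster expected O10 to pull H8 off N8 first. That pull should raise the basicity of O5 and should draw H9 from N9. The forecaster concluded that N8-H8 should be strongly stretched at the saddle point. The forecaster expected N9-H9 to be stretched less, since H9 would be strongly attached to N9 in the reactant and its departure should come second.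

A neural network potential named OrbMol v2 yielded both energies and geometries. The scale is gas-phase electronic energy, from the reactant-side minimum, if nothing else is said; at the start of the path the molecules form one complex.

Energies come next. The step has a -3.3 kcal/mol reaction energy, between the minima at either end, with the products still together as one complex. For the height of the saddle point, the calculation yields a 4.4 kcal/mol barrier. The blind guess of 2.5 kcal/mol for the barrier came out 1.9 kcal/mol too low. One starting conformer underlies the barrier.

The geometry comes next, beginning with the two new bonds to hydrogen. The computed saddle point shows O10-H8 of length 1.16 Å in the transition structure and H9-O5 measuring 1.44 Å at the transition state. The product has an O10-H8 distance of 0.99 Å at the product end and H9-O5 measuring 1.00 Å at the product end of the path. The bond orders are of Wiberg's kind, computed with GFN2-xTB. The new bonds carry an O10-H8 bond order of 0.49 at the saddle point and an H9-O5 bond order of 0.22. The pyridone part shows an O5-C1 bond order of 1.39.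

Of the bonds that break, the one on the substrate shows an N9-H9 bond order of 0.66. Its lengths in the calculation are N9-H9 measuring 1.05 Å at the reactant end and N9-H9 measuring 1.11 Å at the saddle point. The forecast of 1.15 Å for N9-H9 proved 0.04 Å too long. The bond on the pyridone shows an N8-H8 bond order of 0.38. Its lengths in the optimised structures are N8-H8 measuring 1.05 Å at the path's reactant end and N8-H8 measuring 1.34 Å at the saddle point. The guess of 1.25 Å for N8-H8 lay 0.09 Å too short. The potential aims to copy ωB97M-V/def2-TZVPD. The energy of the saddle point was lowered by three tenths of a kcal/mol, to agree with DFT on similar steps.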